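Which bonds change, and what sits at each atom involved, when the open-chain molecule on the left of `C[C:4]#[N+:1][CH-:3][C:7](C(F)F)=[CH2:6]>>C[C:4]1=[N:1][CH:3]=[C:7](C(F)F)[CH2:6]1` becomes the cyclic one on the right?

As drawn, from left to right, this step is a 1,5-electrocyclisation of a C-vinyl nitrile ylide.

One bond has to be made, C4-C6, and no bond has to be broken outright. The new bond joins the two carbons at the ends of a chain of five atoms: C4, N1, C3, C7 and C6. On the left, C4 is the nitrile carbon; it carries a methyl group and is tied to N1 by a triple bond. N1 bears the formal positive charge and has two neighbours, C4 and C3. C3 bears the formal negative charge and one hydrogen, and a single bond links it to C7. C7 carries the difluoromethyl group, whose own carbon holds two fluorines and one hydrogen, and C7 is double-bonded to C6. C6 is a methylene end with two hydrogens, and C7 is its one heavy neighbour on the left.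

Three further bonds change as drawn. C4-N1 is a triple bond on the left and a double bond on the right. C3-C7 rises to a double bond. C7-C6 drops to a single bond. The methyl group, the difluoromethyl group and every hydrogen stay on the atoms that carry them on the left.

What is new on the right is a neutral five-membered ring of one nitrogen and four carbons, with the formal charges gone and a saturated ring carbon, C6, holding its two hydrogens between C4 and C7.

In this class one molecule passes through the saddle point; level, geometries and harmonic frequencies: B3LYP-D3(BJ)/def2-SVP; an ideal gas, 298.15 K, 1 atm; barriers count from the reactant at its lowest located minimum.

A Gibbs free energy of activation adds to the electronic barrier the changes in zero-point energy, thermal enthalpy and, times minus the temperature, entropy.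

The barrier goes from 13.6 kcal/mol in electronic energy to 14.3 kcal/mol in free energy: by +0.7 kcal/mol.

The entropy term alone comes to +1.6 kcal/mol: a single molecule keeps its translation and nearly all its rotation on the way to the saddle point.

In the 66 reactions counted for this class the median correction is +0.7 kcal/mol, four in five from -0.2 kcal/mol to +1.0 kcal/mol; here it lies inside that range.

Adding 0.7 kcal/mol to the electronic barrier of each of these reactions gave the one in free energy to within 0.9 kcal/mol in at least four cases in five: the margin to keep.

13.6 kcal/mol plus 0.7 kcal/mol makes 14.3 kcal/mol; computed: 14.3 kcal/mol; the gap, 0.0 kcal/mol, lies inside the margin.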